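`C[C:5]1=[C:4](C2CCCC2)[CH2:2][C:1](=[O:6])[CH2:9]1>>C[C:5]([C:4](C1CCCC1)=[CH2:2])=[CH2:9].[C-:1]#[O+:6]`

`C[C:5]1=[C:4](Br)[CH2:2][C:1](=[O:6])[CH2:9]1>>C[C:5]([C:4](Br)=[CH2:2])=[CH2:9].[C-:1]#[O+:6]`

Taken from left to right as drawn, the one reaction is a cheletropic loss of carbon monoxide from a cyclic ketone to a diene and so is the other.

Same core in both: a five-membered ring ketone with one double bond in the ring. That single molecule is the left-hand side of each reaction. The right-hand side has two molecules each time: an open-chain diene and carbon monoxide. The labels mean the same thing in the cyclopentyl member and the bromo member. C1 is the carbonyl carbon, bonded to O6 and flanked by the ring methylene carbons C2 and C9. C4 and C5 are the doubly bonded ring carbons.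

Now the changes, the same in both members. C2-C1 and C9-C1 break, and the ring is gone. C1-O6 rises to a triple bond in carbon monoxide. C2-C4 rises to a double bond, and so does C5-C9. C4-C5 drops to a single bond, linking the two new double bonds of the diene.

The one changed group stands on C4: a cyclopentyl ring in the cyclopentyl member, a bromine atom in the bromo member. It has that place on both sides. C4 is itself an atom whose bonds change, C2 and C5 are its neighbours, and C1 is further off.

The same structures, those optimised at B3LYP-D3(BJ)/def2-SVP, are used at both levels; lower means further towards the negative; at 1.0 kcal/mol or less apart, two reaction energies are too close to call; both reaction energies are defined alike: the difference between the separate, relaxed molecules of the two sides, with the left-hand side subtracted; gas phase and electronic energy are common to the four reaction energies.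

The cyclopentyl member's reaction energy at M06-2X/def2-TZVP amounts to 25.6 kcal/mol, the bromo member's to 27.0 kcal/mol; the difference comes to 1.4 kcal/mol, and the lower value belongs to the cyclopentyl member.

The reaction energies at ωB97M-V/def2-TZVP are 27.4 kcal/mol (the cyclopentyl member) and 28.0 kcal/mol (the bromo member); with a difference of 0.6 kcal/mol no lower member is named.

Run the bromo member's reaction forwards and the cyclopentyl member's backwards, on paper: the energy of that exchange is the bromo member's reaction energy less the cyclopentyl member's.

On going from M06-2X/def2-TZVP to ωB97M-V/def2-TZVP the reaction energy of the cyclopentyl member shifts by +1.8 kcal/mol, the one of the bromo member by +1.0 kcal/mol; that takes the difference from +1.4 kcal/mol to +0.6 kcal/mol: a change of 0.8 kcal/mol.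

From 264 reactions of this class 320 pairs were formed and counted: the median sizes are 1.8 kcal/mol for the shift of a reaction energy and 0.3 kcal/mol for the change of a difference; in eight pairs out of ten the change stays at 0.5 kcal/mol or less; ranking is possible at M06-2X/def2-TZVP for 173 pairs: at ωB97M-V/def2-TZVP the ranking comes out the same in 154, opposite in none, too close to call in 19; that count includes this pair.

If a further pair from the class is to be judged, take the difference as it stands at M06-2X/def2-TZVP and use that value at ωB97M-V/def2-TZVP: eight pairs out of ten stay within 0.5 kcal/mol; the ranking is kept in 154 of 173 ranked pairs; one reaction energy alone shifts by 1.8 kcal/mol in the median, at least double the 0.3 kcal/mol of a difference; agreement between the two settings is counted; the accuracy of either level is a separate matter.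

Held against that rule, this pair's difference changes by 0.8 kcal/mol, outside the rule's 0.5 kcal/mol; the ranking that can be given at M06-2X/def2-TZVP, with the cyclopentyl member lower, is too close to call at ωB97M-V/def2-TZVP.

How often such an estimate holds was counted on some computed cases of the class; for further cases it may hold less often.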